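Look at what sits on the reacting atoms. The reaction as drawn is `CC(C)/[CH:3]=[N+:5](/C)[CH2-:8].N#CC[N:4]=[CH2:9]>>CC(C)[C@@H:3]1[N:5](C)[CH2:8][CH2:9][N:4]1CC#N`. On the left partner, C3 carries an isopropyl group and one hydrogen, N5 carries a methyl group and a formal positive charge, and C8 is a bare methylene end with a formal negative charge. On the right partner, N4 carries the cyanomethyl group, and C9 is a bare methylene end as well. As drawn, from left to right, this step is a 1,3-dipolar cycloaddition of an azomethine ylide to an imine.

Two bonds form: C3-N4 joins the isopropyl-bearing carbon to the imine nitrogen, and C8-C9 joins the two methylene ends. C3-N5 drops to a single bond, and so does N4-C9. The product `CC(C)[C@@H:3]1[N:5](C)[CH2:8][CH2:9][N:4]1CC#N` holds a ring of five atoms, and in that ring C3 sits between the two nitrogens. The cyano group is drawn the same on both sides.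

For the energies, unless the sentence names something else, read every energy as electronic energy at B3LYP-D3(BJ)/def2-SVP in the gas phase and every barrier as measured from the complex of the two partners. For the bonds, by bond order is meant the Wiberg bond order in the IAO basis, by charge the IAO charge.

The two bonds to watch are C3-N4 and C8-C9. Once 1% of the stretch of the path in which the bonds change lies behind, the electronic energy at B3LYP-D3(BJ)/def2-SVP in the gas phase has come to 1.1 kcal/mol above the complex of the two partners; C3-N4 measures 3.03 Å (bond order 0.07), C8-C9 measures 2.64 Å (0.13).

Where does the transition state lie? 30% of the stretch of the path in which the bonds change lies before the transition state. How high is that point? The calculation gives a barrier of 2.9 kcal/mol in electronic energy above the complex of the two partners at B3LYP-D3(BJ)/def2-SVP in the gas phase. Beside it stands a barrier of 4.3 kcal/mol in electronic energy above the complex of the two partners at ωB97M-V/def2-TZVP//B3LYP-D3(BJ)/def2-SVP in the gas phase. At this transition state the reacting atoms form a ring of five atoms, and the arrangement is exo, with the cyanomethyl group on N4 pointing away from N5, the middle atom of the dipole.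

C8 and C9 are both bare methylene ends, and C3 carries the isopropyl group. Which of the two new bonds has come further at the transition state? C8-C9 is further along than C3-N4 at the transition state. How far have the two come on average? The two forming bonds have made 26% of their change in bond order at the transition state, on average: by that measure (under 40% early, over 60% late) it is early; where it lies on the way, in per cent of the stretch, is another measure.

And along the path, do C3-N4 and C8-C9 change together or one after the other? Along the path C3-N4 lags behind C8-C9. In numbers, C8-C9 reaches half of its change at 37% of the stretch of the path in which the bonds change, while C3-N4 reaches half of its change at 64% of that stretch. The path has a single stage.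

Once more, the atoms to look at are C3, N4, C8 and C9. Once 75% of the stretch of the path in which the bonds change lies behind, the electronic energy at B3LYP-D3(BJ)/def2-SVP in the gas phase has come to 17.3 kcal/mol below the complex of the two partners; C3-N4 measures 2.14 Å (bond order 0.60), C8-C9 measures 1.57 Å (0.94). At 75% of that stretch the path is not yet at its end: the energy there lies 31.4 kcal/mol above the minimum at the product end of the path. For the step as a whole, the calculation finds a reaction energy of -48.7 kcal/mol in electronic energy between the minima at the two ends of the path at B3LYP-D3(BJ)/def2-SVP in the gas phase.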